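Look first at what sits on the atoms that will react. In `C/[N+:3]([CH2-:1])=[CH:7]/[C:6](C)=O` the nitrogen N3 carries a formal positive charge and a methyl group. C1 is a bare methylene end with the formal negative charge, and C7, double-bonded to N3, bears an acetyl group through C6. In `COCC[C:5]#[CH:2]` the triple bond runs from C2, which bears a hydrogen, to C5, which bears the methoxyethyl chain.

So what does the fork look like? Each end of the azomethine ylide can reach either end of the alkyne. On the substituted carbon at unsubstituted carbon path, drawn as `C/[N+:3]([CH2-:1])=[CH:7]/[C:6](C)=O.COCC[C:5]#[CH:2]>>COCC[C:5]1=[CH:2][C@H:7]([C:6](C)=O)[N:3](C)[CH2:1]1`, C7-C2 forms and C1-C5 forms: the acetyl-bearing carbon meets the terminal carbon, and the methylene end meets the chain-bearing carbon. The product is `COCC[C:5]1=[CH:2][C@H:7]([C:6](C)=O)[N:3](C)[CH2:1]1`, and that ring puts C2 between C5 and C7. On the substituted carbon at substituted carbon path, drawn as `C/[N+:3]([CH2-:1])=[CH:7]/[C:6](C)=O.COCC[C:5]#[CH:2]>>COCC[C:5]1=[CH:2][CH2:1][N:3](C)[C@H:7]1[C:6](C)=O`, the partners swap: C7-C5 forms and C1-C2 forms. The product is `COCC[C:5]1=[CH:2][CH2:1][N:3](C)[C@H:7]1[C:6](C)=O`, and this ring joins C5 directly to C7. Both products hold a five-membered ring.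

From the structures alone, what would you guess? The forecaster reasoned that the acetyl group would pull electron density out of the ylide and leave its nucleophilic character at C1, but it probably mistook the nucleophilic end, which in such an ylide is usually the acetyl-bearing C7. It reasoned that the alkyl chain would push the accepting character toward C2, which is probably also mistaken, since an alkyl group tends to make the terminal carbon the more nucleophilic one. The forecaster thought that C1-C2 should therefore be the leading bond. The forecaster thought that C7 closing onto C5 would bring two substituted carbons together. It judged that the electronic match it had assumed at C1-C2 should still decide. The forecaster expected that the substituted carbon at substituted carbon path would have the lower barrier.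

Unless something else is named, an energy here is an electronic energy at ωB97M-V/def2-TZVP on geometries from B3LYP-D3(BJ)/def2-SVP in the gas phase and a barrier is counted from the separated molecules. As to the two barriers, the blind forecast that the substituted carbon at substituted carbon path would have the lower barrier does not hold: the barrier in electronic energy above the separated molecules at ωB97M-V/def2-TZVP//B3LYP-D3(BJ)/def2-SVP in the gas phase on the substituted carbon at substituted carbon path, 7.9 kcal/mol, and that on the substituted carbon at unsubstituted carbon path, 8.5 kcal/mol, are about the same. Set side by side, the barrier in electronic energy above the separated molecules at ωB97M-V/def2-TZVP//B3LYP-D3(BJ)/def2-SVP in the gas phase of the substituted carbon at unsubstituted carbon path and that of the substituted carbon at substituted carbon path lie 0.6 kcal/mol apart, which counts as about the same. The substituted carbon at substituted carbon path and the substituted carbon at unsubstituted carbon path lie too close to name a winner.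

What do the two transition states look like? The bond orders are of Wiberg's kind, in the IAO basis and the charges are IAO charges, at B3LYP-D3(BJ)/def2-SVP. The transition state is early in both paths. In both transition states the acetyl carbonyl group is s-cis to the reacting N3-C7 double bond. The two paths are about the same in the mean share of their change in bond order that the two forming bonds have made, the charge on C7 and the charge on C1, all at the transition state.

Where, then, do you look for a difference? Take synchronicity next. The synchronicity at the transition state of the substituted carbon at unsubstituted carbon path, 0.82, is larger than that at the transition state of the substituted carbon at substituted carbon path, 0.75.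

And the two alkyne carbons? The calculation has C2 with a charge of -0.25 e at the transition state of the substituted carbon at unsubstituted carbon path beside C5 with a charge of -0.06 e. Across the fork stand C2 with a charge of -0.26 e at the transition state of the substituted carbon at substituted carbon path beside C5 with a charge of -0.05 e.

What about the products? The reaction energy in electronic energy between the separate, relaxed molecules of the two sides at ωB97M-V/def2-TZVP//B3LYP-D3(BJ)/def2-SVP in the gas phase on the substituted carbon at substituted carbon path, -72.0 kcal/mol, is lower than that on the substituted carbon at unsubstituted carbon path, -69.7 kcal/mol. One comparison remains: the barrier in electronic energy above the separated molecules at B3LYP-D3(BJ)/def2-SVP in the gas phase on the substituted carbon at substituted carbon path, 2.1 kcal/mol, is lower than that on the substituted carbon at unsubstituted carbon path, 4.1 kcal/mol.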